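What sits at the reacting atoms? In the diazo compound `CC(=O)[CH:4]=[N+:2]=[N-:1]`, C4 bears an acetyl group and one hydrogen and stands at the end of a chain of C4, N2 and N1, with a positive formal charge on N2 and a negative one on N1. In the thiocarbonyl compound `COC[CH:3]=[S:9]`, C3 bears a methoxymethyl group and one hydrogen and is double-bonded to S9.

What stands on the other side? A single molecule, `COC[C@@H:3]1[N:1]=[N:2][C@@H:4](C(C)=O)[S:9]1`, whose ring of five atoms runs from C3 through N1, N2, C4 and S9 back to C3. The step drawn here, read from left to right, is a 1,3-dipolar cycloaddition of a diazo compound to a thiocarbonyl group.

Which bonds are new? C4-S9 forms, joining the diazo carbon to the sulfur of the partner, and N1-C3 forms, joining the terminal nitrogen to the thiocarbonyl carbon.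

Which double bonds are gone? C4-N2 drops to a single bond, and S9-C3 drops to a single bond.

What do the reacting atoms carry on the product side? N1 and N2 bear formal charges on the left side alone. In the ring, C4 carries the acetyl group, one hydrogen, N2 and S9, while C3 carries the methoxymethyl group, one hydrogen, N1 and S9. Both ring carbons are drawn with a defined configuration.

The geometries come from B3LYP-D3(BJ)/def2-SVP and stay the same at both levels; each reaction energy is taken between the separate, relaxed molecules of the two sides; all energies are electronic energies in the gas phase. From M06-2X/def2-TZVP to ωB97M-V/def2-TZVP this step's reaction energy goes from -25.7 kcal/mol to -28.4 kcal/mol; the shift is -2.7 kcal/mol. Among the 71 steps counted for this class, the shift has its median at -3.3 kcal/mol; -4.0 kcal/mol to -2.6 kcal/mol holds eight of ten; this step is among those counted and lies inside that span. As to a further step of the class, the class's rule gives that step's reaction energy at ωB97M-V/def2-TZVP as the one at M06-2X/def2-TZVP less 3.3 kcal/mol, give or take 0.7 kcal/mol, as far as that span reaches from the median; such a margin covers the move from one level to the other and says nothing of the error left at the second. For this step the rule yields -25.7 kcal/mol less 3.3 kcal/mol, that is -29.0 kcal/mol; at ωB97M-V/def2-TZVP the calculation gives -28.4 kcal/mol; the difference, 0.6 kcal/mol, is inside the margin.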